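The bonds at stake in `C[C@:8]1(F)[CH:2]=[CH:6][O:7]1>>C/[C:8](F)=[CH:2]/[CH:6]=[O:7]` are O7-C8, O7-C6, C2-C8 and C6-C2. The reactant is a four-membered ring of three carbons and one oxygen. O7-C8 breaks, and the ring opens to a chain in which C8, C2, C6 and O7 stand in a row. O7-C6 rises to a double bond, C2-C8 rises to a double bond, and C6-C2 drops to a single bond. C8 carries a methyl group and a fluorine atom, while C2 and C6 each carry one hydrogen. The step drawn here, read from left to right, is a four-electron ring opening of a 2H-oxete. Four bonds therefore have to change along one path, and the drawn structures leave several questions open. How long is O7-C8 at the saddle point? The optimised ring has an O7-C8 distance of 1.47 Å at the reactant end of the path, and the saddle point has an O7-C8 distance of 2.08 Å at the transition state. By bond order is meant the Wiberg bond order in the IAO basis, by charge the IAO charge, at B3LYP-D3(BJ)/def2-SVP. How far has the breaking bond travelled, and where do the other three bonds stand? The breaking bond retains an O7-C8 bond order of 0.39 at the transition state, and O7-C8 has covered 60% of the way to its product bond order. The remaining bonds show an O7-C6 bond order of 1.43, a C2-C8 bond order of 1.20 and a C6-C2 bond order of 1.46. As the ring opens, which end of the breaking bond takes up electrons, the oxygen or the carbon bearing fluorine? O7 carries a charge of -0.39 e on O7 at the reactant end of the path and a charge of -0.47 e on O7 at the transition state. C8 carries a charge of 0.51 e on C8 at the reactant end of the path and a charge of 0.52 e on C8 at the transition state. Where between ring and chain does this structure lie? This is a central transition state, and along the path the bonds change in one stage. The energy comes next. Energies are given in electronic energy at ωB97M-V/def2-TZVP//B3LYP-D3(BJ)/def2-SVP in the gas phase, unless something else is named, and a barrier is counted from the minimum at the reactant end of the path. How high is the saddle point? The calculation gives a barrier of 29.1 kcal/mol in electronic energy above the minimum at the reactant end of the path at ωB97M-V/def2-TZVP//B3LYP-D3(BJ)/def2-SVP in the gas phase. Does a surrounding continuum shift that climb? Going from the gas phase to a conductor-like polarizable continuum model of acetonitrile at B3LYP-D3(BJ)/def2-SVP, in electronic energy, lowers the barrier, counted from the reactant at its lowest located minimum, by 2.0 kcal/mol. Where does the step end once the chain is open? The opened chain closes the step with a -19.0 kcal/mol reaction energy in electronic energy between the minima at the two ends of the path at ωB97M-V/def2-TZVP//B3LYP-D3(BJ)/def2-SVP in the gas phase.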